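The bonds to be made and broken are read from the drawn reaction `CCC(=O)C[C@@:3]1([Cl:8])[N:5]=[N:9]1>>CCC(=O)C[C:3][Cl:8].[N:5]#[N:9]`. The step drawn here, read from left to right, is a loss of dinitrogen from a diazirine to a carbene. C3-N5 and C3-N9 break, and no new bond between two atoms appears in the drawing. The reactant holds a three-membered ring of C3, N5 and N9, with a double bond drawn between the two nitrogens. C3 is the one carbon of that ring, and beyond the nitrogens it bears the chlorine Cl8 and a methylene carbon. That methylene links C3 to the carbonyl carbon of a ketone, whose other side is an ethyl group. One product is dinitrogen, in which N5 and N9 are drawn with a triple bond. The other is the carbene, in which C3 has two neighbours, Cl8 and the methylene carbon. Every structure stays as optimised in the gas phase; a solvent model changes the energy alone; barriers are told in electronic energy, at B3LYP-D3(BJ)/def2-SVP; barriers are heights above the reactant at its lowest located minimum. From a conductor-like polarizable continuum model of acetonitrile to the SMD (solvation model based on density) continuum model of acetonitrile this step's barrier goes from 36.0 kcal/mol to 36.7 kcal/mol, and the shift is +0.7 kcal/mol. Taking the 105 counted steps of the class together, a median shift of +0.6 kcal/mol is found, and a span of +0.1 kcal/mol to +1.0 kcal/mol for eight of ten; this step is one of the counted; it lies within that span. If a further step of this class is in question, its barrier in the conductor-like model of acetonitrile plus 0.6 kcal/mol stands for the one in the SMD model of acetonitrile; the margin that goes with the estimate is 0.5 kcal/mol, the farthest that the span runs from its median; the margin takes up the spread of the shift: how near a continuum model comes to a real solvent is another matter; the margin of this class is larger than half of its median shift (0.5 kcal/mol against 0.6 kcal/mol): in eight of ten counted steps the barrier shifts the same way, by +0.1 kcal/mol at one end and +1.0 kcal/mol at the other. Carried out on this step, the rule gives 36.0 kcal/mol plus 0.6 kcal/mol, that is 36.6 kcal/mol; computed in the SMD model of acetonitrile, the barrier is 36.7 kcal/mol, a distance of 0.1 kcal/mol, inside the margin; the barrier in the conductor-like model of acetonitrile, left as it is, lies 0.7 kcal/mol from the value computed in the SMD model of acetonitrile.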